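One group separates the two reactions. The six-membered ring `[CH:4]1=[CH:6][CH2:3][N:8]=[N:2][CH2:5]1` carries a hydrogen on C6, and the ring `C1=C(C2CCC2)CN=NC1` carries a cyclobutyl group on that same carbon. The rest of the ring is identical in both.

Where does that carbon stand relative to the bonds that change? The reaction of the hydrogen member is `[CH:4]1=[CH:6][CH2:3][N:8]=[N:2][CH2:5]1>>[CH:4]([CH:6]=[CH2:3])=[CH2:5].[N:8]#[N:2]`. Two bonds break, C3-N8 and C5-N2, and N2 and N8 leave as a molecule of nitrogen. In the same step C3-C6 rises to a double bond, C4-C5 rises to a double bond, N2-N8 rises to a triple bond, and C6-C4 drops to a single bond. The diene left behind is `[CH2:5]=[CH:4][CH:6]=[CH2:3]` for the hydrogen member and `[CH2:5]=[CH:4][C:6](=[CH2:3])C1CCC1` for the cyclobutyl member. C6 itself neither gains nor loses a bond. It is joined directly to C3, an atom that gives up its bond to N8. C5, the atom that gives up its bond to N2, stands two bonds away from C6, through C4.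

Three questions are open. How high is the barrier with the group in place? Does C3-N8, the breaking bond next to the substituted carbon, differ from C5-N2 at the transition state? And where does each member end?

The barrier comes first. Energies are given in electronic energy at ωB97M-V/def2-TZVP//B3LYP-D3(BJ)/def2-SVP in the gas phase, unless something else is named, and a barrier is counted from the reactant at its lowest located minimum. In the calculation, going from the hydrogen member to the cyclobutyl member raises the barrier in electronic energy above the reactant at its lowest located minimum at ωB97M-V/def2-TZVP//B3LYP-D3(BJ)/def2-SVP in the gas phase by 1.3 kcal/mol, from 12.5 kcal/mol to 13.8 kcal/mol.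

Now the transition state of each member, with C3-N8 to ask about and then C5-N2. The bond orders are of Wiberg's kind, in the IAO basis, at B3LYP-D3(BJ)/def2-SVP. How far has each bond come? Starting from the ring with hydrogen on C6, at the transition state of the hydrogen member, C5-N2 and C3-N8 are about equally far along. With the cyclobutyl group on C6, at the transition state of the cyclobutyl member, C5-N2 and C3-N8 are about equally far along.

How do the two members compare bond by bond? Set beside each other, the two members are about the same in the mean share of their change in bond order that the two breaking bonds have made, the share of its change in bond order that C3-N8 has made, the share of its change in bond order that C5-N2 has made and the synchronicity, all at the transition state.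

Where on the path does each saddle point stand? In the calculation, the transition state is early in both members.

What remains is the end of the step, with the diene and the nitrogen as separate molecules. Here the reaction energy in electronic energy between the separate, relaxed molecules of the two sides at ωB97M-V/def2-TZVP//B3LYP-D3(BJ)/def2-SVP in the gas phase for the cyclobutyl member, -35.6 kcal/mol, is higher than that for the hydrogen member, -37.0 kcal/mol.

The pair of barriers can be read a second way: the barrier in electronic energy above the reactant at its lowest located minimum at B3LYP-D3(BJ)/def2-SVP in the gas phase for the hydrogen member, 9.3 kcal/mol, is lower than that for the cyclobutyl member, 10.6 kcal/mol.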